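`CC(C)/[CH:6]=[S+:2]/[O-:3].C/[CH:8]=[CH:4]\c1ccoc1>>CC(C)[C@@H:6]1[S:2][O:3][C@@H:4](c2ccoc2)[C@H:8]1C`

`CC(C)/[CH:6]=[S+:2]/[O-:3].CC/[CH:4]=[CH:8]\C>>CC[C@H:4]1[O:3][S:2][C@H:6](C(C)C)[C@H:8]1C`

Read from left to right, both reactions drawn here are of one class: each is a 1,3-dipolar cycloaddition of a sulfine (a thiocarbonyl oxide) to an alkene.

The two structures differ in one group, the one on C4: the 3-furyl member carries a 3-furyl ring there, and the ethyl member carries an ethyl group. The sulfine is the same molecule in each reaction. Its carbon C6 bears an isopropyl group and one hydrogen and is doubly bonded to S2, and O3 is singly bonded to S2. The formal positive charge stands on S2 and the formal negative charge on O3. Each alkene has the double bond C8-C4, with a methyl group and one hydrogen on C8, and on C4 one hydrogen beside the group that varies. Two bonds form in each reaction, C6-C8 and O3-C4. C6-S2 drops to a single bond, and C8-C4 drops to a single bond. C4 takes up the new bond to O3, so the varied group sits directly on an atom that gains a bond. Each product is a saturated ring of five atoms, running C6, S2, O3, C4, C8, with the isopropyl group on C6, the methyl group on C8 and the varied group on C4.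

Either member's barrier starts from the separated molecules; gaps of 1.0 kcal/mol or less are left uncalled; all barriers here are electronic energies in the gas phase; each structure is the one optimised at B3LYP-D3(BJ)/def2-SVP, whatever the level of its energy. Each member's transition state is the exo one; the endo paths are not compared here. For the 3-furyl member the barrier at B3LYP-D3(BJ)/def2-SVP is 8.8 kcal/mol, for the ethyl member it is 7.8 kcal/mol: 1.0 kcal/mol apart, and so too close to call. At ωB97M-V/def2-TZVP, the 3-furyl member has a barrier of 20.4 kcal/mol and the ethyl member one of 18.7 kcal/mol; between the two lies a gap of 1.7 kcal/mol, the ethyl member being the lower. The change from B3LYP-D3(BJ)/def2-SVP to ωB97M-V/def2-TZVP moves the 3-furyl member's barrier by +11.6 kcal/mol and the ethyl member's by +10.9 kcal/mol: the gap (the ethyl member's barrier less the 3-furyl member's) goes from -1.0 kcal/mol to -1.7 kcal/mol and so moves by 0.7 kcal/mol. With 450 pairs of 356 reactions of this class counted, a single barrier moves by a median of 11.6 kcal/mol, the gap of a pair by a median of 0.7 kcal/mol, signs left aside; eight of ten gaps stay within 1.2 kcal/mol; taken over the 302 pairs whose gap is called at B3LYP-D3(BJ)/def2-SVP: the same order at ωB97M-V/def2-TZVP in 254, the other order in none, too close to call in 48; this pair is one of those counted. As for a further pair of this class, the gap at B3LYP-D3(BJ)/def2-SVP stands for the gap at ωB97M-V/def2-TZVP, give or take 1.2 kcal/mol in eight cases of ten; against a gap's 0.7 kcal/mol, a barrier's own median move is 11.6 kcal/mol: twice as much or more; how true either level is lies outside these numbers. Here the gap moves by 0.7 kcal/mol, which is within the allowance of 1.2 kcal/mol; at B3LYP-D3(BJ)/def2-SVP the two are too close to call; at ωB97M-V/def2-TZVP the ethyl member has the lower barrier.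

How often such an estimate holds was counted on some computed cases of the class; for further cases it may hold less often.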